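`N[c:8]1[nH]c(=O)[o:4][cH:1]1>>N[C@@H:8]1NC(=O)[O+:4]=[C-:1]1`: I call this the first reaction. `CN=[C:7]=[C:5]([NH2:11])[CH3:6]>>C/N=[C:7](/[C-:5]=[NH2+:11])[CH3:6]`: I call this the second reaction. Of the hydrogen shift from carbon to carbon in the ring and the methyl shift from carbon to carbon in the chain, which has the higher barrier in electronic energy, and how much does the gap between the two move on the way to the free energy?

I start with the first reaction and read its left side. The molecule is a ring of five atoms. I walk round it. C8 comes up, and it bears an amino group. Next is a ring nitrogen with one hydrogen. Next is a carbonyl carbon, its oxygen outside the ring. Then O4, the ring oxygen. Then C1, which bears H1 and is joined back to C8. I count the bonds to hydrogen: two on the amino group, one on the ring nitrogen, one on C1. Four. I commit to that.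

Now the right side. H1 has moved. C1-H1 breaks. C8-H1 forms. C8 now holds four single bonds: to the amino nitrogen, to the ring nitrogen, to C1 and to the former H1. It is drawn as a stereocentre. C8-C1 drops to a single bond. C1-O4 rises to a double bond. C1 has no hydrogen left and carries a formal negative charge. O4 carries a formal positive charge. The ring of five atoms is still there. The carbonyl group and the amino group are untouched. At the saddle point C8, C1 and H1 form a ring of three, and C1-O4 lies outside it.

I turn to the second reaction. The molecule is an open chain. A methyl group sits on a nitrogen. That nitrogen is double-bonded to C7. C7 is double-bonded to C5. Two double bonds meet at C7. C5 bears two groups: the amino group with N11 and the methyl group C6. I count the bonds to hydrogen again: three on each methyl group, two on N11. Eight. I commit to that too.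

Now its right side. The methyl group has moved. C6-C5 breaks. C6-C7 forms. C5-C7 drops to a single bond. C5-N11 rises to a double bond. C7 keeps its double bond to the chain nitrogen and now bears C6. C5 is left with two neighbours, C7 and N11, and a formal negative charge. N11 keeps both hydrogens and carries a formal positive charge. At the saddle point C5, C6 and C7 form a ring of three, and C5-N11 lies outside it. All eight bonds to hydrogen are drawn on both sides of the arrow.

I put the drawings next to each other. In both, something leaves one carbon and lands on the neighbouring carbon. In both, the carbon that gave it up ends with a formal negative charge, and the atom beside it, drawn with a new double bond, ends with a formal positive charge. Both molecules bear an amino group. Now the differences. The first molecule is a ring with a carbonyl group; the second is a chain with two methyl groups. In the first the positive atom is an oxygen, in the second a nitrogen. In the first the amino group sits on the carbon that receives the traveller; in the second it sits on the carbon that gives it up. And the traveller itself differs: a hydrogen atom there, a methyl carbon here. Sorting the two by what travels, one or more of the bonds that form or break in the first reaction end at a hydrogen atom, in the second reaction none does; both start from one molecule and end as one.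

The level is ωB97M-V/def2-TZVP on geometries from B3LYP-D3(BJ)/def2-SVP in the gas phase throughout; each barrier is counted from the minimum at the reactant end of the path. Zero-point and thermal terms come from a frequency calculation at B3LYP-D3(BJ)/def2-SVP, at 298.15 K. The first reaction's barrier in kcal/mol: electronic energy 59.6; with zero-point energy 56.7; enthalpy 56.5; free energy (harmonic, 1 atm) 56.8; free energy (low modes after Grimme, 1 M) 56.8. For the second reaction, in kcal/mol: 55.2 in electronic energy, 53.1 with zero-point energy, 53.1 as an enthalpy, 53.2 as a free energy (harmonic, 1 atm), 53.2 as a free energy (low modes after Grimme, 1 M). Moving the standard state from 1 atm to 1 M leaves both free-energy barriers as they are: in each reaction one species goes in and one saddle point comes out. Apart from the standard state, the last step moves the first reaction's barrier by about 0.0 and the second's by about +0.1 kcal/mol: the low modes' treatment after Grimme.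

Back to the hydrogen shift in the ring and the methyl shift in the chain: counted as the first reaction's barrier less the second's, the gap is +4.4 kcal/mol in electronic energy and +3.6 kcal/mol in free energy (low modes after Grimme, 1 M): it has moved by no more than 1.0 kcal/mol. Among its own kind, the ring's hydrogen shift has company: -2.9 kcal/mol is the first reaction's zero-point step; the 830 reactions from one molecule, where a hydrogen goes from carbon to carbon, have a median of -3.7, with the first tenth at -5.2 and the last at -2.7 kcal/mol: it lies between the two tenths. The methyl shift through its ring of three has company too: -2.1 kcal/mol is the second reaction's zero-point step; the 665 reactions from one molecule with no hydrogen among the atoms whose bonds form or break, whose changing bonds close a ring of three, have a median of -1.8, with the first tenth at -2.6 and the last at -1.0 kcal/mol: it lies between the two tenths. Side by side, hydrogen shift and methyl shift: zero-point energy shifts the first reaction's barrier by -2.9 and the second reaction's by -2.1 kcal/mol; 0.8 kcal/mol lies between the two steps, and the lower one is the first reaction's. With my counts of four and eight bonds to hydrogen in hand, above 2,500 cm-1 the first reaction has four modes in the reactant and three at the saddle point, the second eight and eight; in both the first count equals the number of bonds to hydrogen atoms. Splitting each shift into the stretches to hydrogen and the rest, the modes above 2,500 cm-1 move the first reaction's barrier by -4.7 and the second's by +0.4 kcal/mol: the first reaction's part is the lower by 5.1 kcal/mol; all other modes together move the first's by +1.8 and the second's by -2.5 kcal/mol. On one side a hydrogen shift, on the other a methyl shift: as in 79 of 100 pairs of this kind, the reaction with a hydrogen among the atoms whose bonds form or break has the lower zero-point step. The modes above 2,500 cm-1 are the stretches of the bonds to hydrogen; in the first reaction the hydrogen whose bond breaks has no such stretch at the saddle point, and that stretch's zero-point energy comes off the barrier.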